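The first thought on seeing the two structures is to ask which hydrogens can travel, and to which atoms. The step as drawn is `[BH3-:6][NH3+:1].C[Si](C)(C)C[CH:3]=[O:5]>>[BH2:6][NH2:1].C[Si](C)(C)C[CH2:3][OH:5]`. As drawn, from left to right, this step is a transfer of two hydrogens from an amine borane to a carbonyl group. Partner A is `[BH3-:6][NH3+:1]`, which bears N1, H6, B6 and H1, and partner B is `C[Si](C)(C)C[CH:3]=[O:5]`, which bears C3 and O5.

Partner A has boron joined to nitrogen by a single bond, with three hydrogens on each atom. Of these, H6 on boron and H1 on nitrogen are the two that move. Partner B has a carbon-oxygen double bond between C3 and O5, and C3 bears one hydrogen and a methylene group that leads to a silicon with three methyl groups. Reading across the arrow, H6-C3 and H1-O5 form, B6-H6 and H1-N1 break, and C3-O5 drops to a single bond.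

The forecaster reasoned that H6 would be hydridic and H1 protic, and that this pairing would suit the polar carbon-oxygen double bond. The forecaster thought that the silicon-bearing group would mildly release electrons toward C3. That group should leave C3 slightly less electrophilic than in the simplest aldehyde. The forecaster expected an ordinary barrier for an uncatalysed reduction of an aliphatic aldehyde, and it expected that barrier to sit a little above the one for a simple aldehyde. The forecaster reasoned that the hydride would run ahead of the proton. It expected B6-H6 to be stretched well beyond its normal length and H1-N1 to be only moderately longer, since the proton should follow once negative charge gathers on O5. The step should release energy and the proton transfer should be unfinished at the top, so the forecaster concluded that the transition state would be early.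

In the calculation, energies are given in electronic energy at ωB97M-V/def2-TZVP//B3LYP-D3(BJ)/def2-SVP in the gas phase, unless something else is named, and a barrier is counted from the separated molecules. What do the frontier orbitals of the separated molecules look like? Partner A has the HOMO of partner A at -7.4 eV at B3LYP-D3(BJ)/def2-SVP and the LUMO of partner A at 0.1 eV at B3LYP-D3(BJ)/def2-SVP. Partner B has the HOMO of partner B at -6.8 eV at B3LYP-D3(BJ)/def2-SVP and the LUMO of partner B at -0.6 eV at B3LYP-D3(BJ)/def2-SVP. The gap from the HOMO of partner A to the LUMO of partner B at B3LYP-D3(BJ)/def2-SVP, 6.8 eV, and the gap from the HOMO of partner B to the LUMO of partner A at B3LYP-D3(BJ)/def2-SVP, 6.9 eV, are about the same.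

The path itself comes next. The path runs in one stage, and its transition state has a single imaginary frequency of 880i cm-1. Going across the whole step, the calculation arrives at a reaction energy of -19.9 kcal/mol in electronic energy between the separate, relaxed molecules of the two sides at ωB97M-V/def2-TZVP//B3LYP-D3(BJ)/def2-SVP in the gas phase. How high is the climb on the way there? The molecules have to pass a barrier in electronic energy above the separated molecules at ωB97M-V/def2-TZVP//B3LYP-D3(BJ)/def2-SVP in the gas phase that comes to 6.4 kcal/mol. The blind forecast of 21.0 kcal/mol for the barrier in electronic energy above the separated molecules at ωB97M-V/def2-TZVP//B3LYP-D3(BJ)/def2-SVP in the gas phase was 14.6 kcal/mol too high.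

Now the four bonds that carry the hydrogens, beginning with the two that break. On the nitrogen side, partner A starts with H1-N1 at 1.04 Å at the reactant end of the path, and the transition state has H1-N1 at 1.17 Å at the transition state. The forecast of 1.15 Å for H1-N1 was 0.02 Å too short, which counts as a hit. On the boron side, partner A starts with B6-H6 at 1.23 Å at the reactant end of the path, and the transition state has B6-H6 at 1.36 Å at the transition state. The forecast of 1.35 Å for B6-H6 was 0.01 Å too short, which counts as a hit.

The two bonds under construction come next. On the oxygen side, the transition state has H1-O5 at 1.33 Å, and the alcohol ends up with H1-O5 at 0.97 Å at the product end of the path. On the carbon side, the transition state has H6-C3 at 1.41 Å at the transition state, and the alcohol ends up with H6-C3 at 1.11 Å at the product end of the path.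

How far have the bonds moved at the transition state? By bond order is meant the Wiberg bond order in the IAO basis, by charge the IAO charge, at B3LYP-D3(BJ)/def2-SVP. The bond order of H1-N1 at the transition state, 0.57, and that of B6-H6, 0.53, are about the same. The bond order of H1-O5 at the transition state, 0.32, is smaller than that of H6-C3, 0.41. The carbon-oxygen bond has a C3-O5 bond order of 1.34 at the transition state, and the boron-nitrogen bond has a B6-N1 bond order of 0.92. Following the proton from nitrogen to oxygen, H1-N1 has made 31% of its change in bond order, and H1-O5 has made 31% of its change in bond order. Following the hydride from boron to carbon, B6-H6 has made 46% of its change in bond order, and H6-C3 has made 43% of its change in bond order. On average the four forming and breaking bonds stand at 38% of their change in bond order, and the structure has a synchronicity of 0.88 at the transition state. The blind forecast that the transition state would be early holds: this is an early transition state.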